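`N[C@@H:7]1[C:6](=O)[C:4](O)=[C:9]1O`

Which bonds among C7-C6, C7-C9, C4-C9 and C4-C6 have to be made and broken in `N[C@@H:7]1[C:6](=O)[C:4](O)=[C:9]1O>>N/[CH:7]=[C:9](\O)[C:4](O)=[C:6]=O`, and what does the barrier of this step come to? Steps of two public data sets, computed anew, with the same pattern of forming, breaking and order-changing bonds between the same elements make up its class. One bond has to be broken, C7-C6, and the other three changes are changes of order between atoms already bonded: C7-C9, C4-C9 and C4-C6. The reactant is a neutral cyclobutenone, a ring of four carbon atoms in which C7 is bonded to C6 and C9, and C4 is bonded to C6 and C9. C6 is the ketone carbon and bears its oxygen by a double bond. C4 and C9 are the two ends of the ring's carbon-carbon double bond, and each of them bears a hydroxyl group. C7 is the saturated ring atom; it bears an amino group and one hydrogen and is a stereocentre as drawn. All four ring atoms are reacting atoms, and the four bonds that change are the four ring bonds. The oxygen, nitrogen and hydrogen atoms stay attached to the same carbons, and reactant and product are isomers. C7-C6 breaks and the ring opens. C7-C9 rises to a double bond, C4-C9 drops to a single bond, and C4-C6 rises to a double bond. At the saddle point the reacting atoms form a ring of four atoms. The product is an open-chain vinylketene: C6 now has double bonds to C4 and to its oxygen, and in the new double bond C7-C9 the amino group on C7 and the hydroxyl group on C9 stand on the same side as drawn. On geometries from B3LYP-D3(BJ)/def2-SVP throughout: electronic energies in the gas phase, with barriers from the minimum at the reactant end of the path. The barrier of this step: 27.6 kcal/mol at M06-2X/def2-TZVP; 28.3 kcal/mol at ωB97M-V/def2-TZVP; the move, +0.7 kcal/mol. Eight of ten of the 40 steps of its class computed alike show a move between 0.0 kcal/mol and +1.0 kcal/mol, with a median of +0.7 kcal/mol: this step lies inside that span. What to allow for on a next step of this class computed alike: 0.7 kcal/mol around the barrier at M06-2X/def2-TZVP with the class's median added, as in eight of ten or more of these steps. For this step the sum is 28.3 kcal/mol and the barrier at ωB97M-V/def2-TZVP 28.3 kcal/mol: 0.0 kcal/mol apart, within the allowance; without the median added the miss is 0.7 kcal/mol; this step is itself among the 40 steps counted.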